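Put yourself where the forecaster stood: it could see the structures and the bonds that change, along with the level, the medium and what was asked. It could see no number of the calculation. Here is the step as drawn: `[N-:9]=[N+:8]=[O:7].C[C:1](C)=[CH:5]C1CCCC1>>C[C:1]1(C)[N:9]=[N:8][O:7][C@@H:5]1C1CCCC1`. As drawn, from left to right, this step is a 1,3-dipolar cycloaddition of nitrous oxide to an alkene. Partner A is `[N-:9]=[N+:8]=[O:7]`, which bears O7, N8 and N9, and partner B is `C[C:1](C)=[CH:5]C1CCCC1`, which bears C1 and C5.

What can you read off these structures? In partner B, C1 carries two methyl groups, and C5 carries a hydrogen and the cyclopentyl ring. Partner A is a chain of three atoms, O7, N8 and N9, with a formal plus charge on N8 and a formal minus charge on N9. Two bonds form: O7-C5 and N9-C1. C5-C1 drops to a single bond, and O7-N8 drops to a single bond. The product holds a ring of five atoms: C1, N9, N8, O7 and C5.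

What would you make of that with no computer at hand? The forecaster reasoned that nitrous oxide is a poor dipole, linear and very stable. The forecaster argued that its frontier orbitals should be low-lying and poorly matched to a simple alkyl alkene. Bending the linear dipole should cost energy as well. The forecaster thought the oxygen end a weak nucleophile, and it expected the bond at O7 to trail. It pictured O7-C5 as long and only beginning to form. From there the forecaster concluded with one figure for the barrier and one length for each forming bond. It judged the overall position of the transition state to be central.

Now to the calculation. What kind of point are you looking at? The saddle point has a single imaginary frequency of 412i cm-1. And how long are the forming bonds there? The optimised structure has an N9-C1 distance of 2.03 Å at the transition state. The forecast of 2.02 Å for N9-C1 is 0.01 Å shorter than the calculated value and counts as a hit. On the oxygen side you find an O7-C5 distance of 2.13 Å. The forecast of 2.30 Å for O7-C5 is 0.17 Å longer than the calculated value. For scale, look at the finished ring: it has an N9-C1 distance of 1.49 Å at the product end of the path and an O7-C5 distance of 1.45 Å.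

Turn now to energy, and you need the ground rules. The level is ωB97M-V/def2-TZVP//B3LYP-D3(BJ)/def2-SVP in the gas phase, the energies are given in electronic energy and a barrier is counted from the separated molecules, unless something else is named. What does it take to bend the two partners into shape? Here is the comparison: the electronic distortion energy of partner A at B3LYP-D3(BJ)/def2-SVP in the gas phase, 35.2 kcal/mol, is larger than that of partner B, 10.6 kcal/mol. The 35.2 kcal/mol of electronic energy to distort partner A, the 10.6 kcal/mol of electronic energy to distort partner B and the electronic interaction energy of -23.2 kcal/mol between them add up to the barrier of 22.6 kcal/mol in electronic energy above the separated molecules at B3LYP-D3(BJ)/def2-SVP in the gas phase. And how high is the climb in the energies you just heard set out? The calculation arrives at a barrier of 28.2 kcal/mol above the separated molecules, in electronic energy at ωB97M-V/def2-TZVP//B3LYP-D3(BJ)/def2-SVP in the gas phase. The blind forecast of 27.0 kcal/mol for the barrier in electronic energy above the separated molecules at ωB97M-V/def2-TZVP//B3LYP-D3(BJ)/def2-SVP in the gas phase lies 1.2 kcal/mol under the calculated value and counts as a hit. Beyond the saddle point comes a -15.3 kcal/mol reaction energy between the separate, relaxed molecules of the two sides, in electronic energy at ωB97M-V/def2-TZVP//B3LYP-D3(BJ)/def2-SVP in the gas phase.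

One question remains: how far along the path does the saddle point stand? You need a word on the scale before you answer. Charges are IAO charges and bond orders are Wiberg bond orders in the IAO basis, at B3LYP-D3(BJ)/def2-SVP. The two forming bonds show N9-C1 with a bond order of 0.41 at the transition state and O7-C5 with a bond order of 0.31. In the dipole and the alkene you find O7-N8 with a bond order of 1.38, N9-N8 with a bond order of 2.08 and C5-C1 with a bond order of 1.43. N9-C1 has made 44% of its change in bond order, and O7-C5 has made 34% of its change in bond order. On average the two forming bonds stand at 39% of their change in bond order. The blind forecast that the transition state would be central does not hold: this is an early transition state.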